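You asked which bonds change, and the step itself gives the answer: `[Pd+:4](<-[OH:8][B-:2](O)([c:3]1ccc(F)cc1)[OH:6])([c:1]1snnc1CSc1cnc(s1)NC(=[O:7])C)<-[P:5](C(C)(C)C)(c1c(-c2ccccc2)cccc1)C(C)(C)C>>[Pd:4]([c:3]1ccc(cc1)F)(<-[P:5](C(C)(C)C)(c1ccccc1-c1ccccc1)C(C)(C)C)([c:1]1c(CSc2sc(nc2)NC(C)=[O:7])nns1)<-[OH:8][B:2]([OH:6])O`. The bond Pd4-C3 is completed, and C3-B2 is lost. The step is an aryl transfer from boron to palladium (a transmetalation). Let us read the drawing before any figures arrive. The source of both geometries and energies is OrbMol v2, which is a neural network potential. Pd4 carries a thiadiazole ring through C1, and that ring bears a side chain: a methylene, a sulfur, then a thiazole ring with an acetamide whose carbonyl oxygen is O7. The phosphine is biphenylyl di-tert-butylphosphine, bound through P5. The remaining partner on Pd4 is O8, a hydroxy oxygen that also sits on B2, which makes O8 a link between metal and boron. Besides O8, B2 carries two other hydroxy groups, one of them with the hydrogen H6, and a fluorophenyl ring through C3. That ring is the traveller. At the start C3 is bound to B2 and already reaches the fourth site on Pd4.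

The drawing leaves several things open. How far has the ring gone at the saddle point? Does the link through O8 hold? What happens to the shape at B2? And does the amide on the side chain take any part?

Start with the arrangement around the metal. Around Pd4, C3 faces P5 and O8 faces C1 at the saddle point. The angle C1-Pd4-O8 is 169° before the step, 165° at the transition state and 173° after the step. Now follow the traveller. Pd4-C3 runs from 2.36 Å before the step to 2.14 Å at the saddle point and to 2.02 Å after the step. C3-B2 is 1.66 Å before the step and 1.94 Å in the transition state. The link comes next. Pd4-O8 is 2.10 Å before the step and 2.13 Å in the transition structure, and before the step B2-O8 is 1.54 Å, at the transition state 1.48 Å, after the step 1.40 Å. Then look at the boron centre, which ends with only its oxygens. The sum of the three oxygen-boron-oxygen angles at B2 is 330° before the step, 340° at the transition state and 360° after the step. The side chain has its say as well: the contact H6···O7 is 3.5 Å before the step, 2.7 Å at the transition state and 1.8 Å after the step.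

All of these geometries share one origin. The potential approximates ωB97M-V/def2-TZVPD. That leaves the energies. The zero is the first minimum, with gas-phase electronic energy. The step passes over a barrier of 5.6 kcal/mol. The path started from a single starting conformer. The end lies 14.9 kcal/mol below the start, which leaves the product facing a return barrier of 20.5 kcal/mol. The other steps of the cycle were left out.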